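`c1ccc(C[S@@:2]([CH2:9][CH:7]=[CH2:4])=[O:8])cc1`

A: On the sulfur atom S2 sit three groups: the oxygen O8, a benzyl group and an allyl group, which is joined to sulfur through its methylene carbon C9. Along that allyl chain comes C7, and the chain ends in the terminal alkene carbon C4. The benzene ring lies beyond the benzyl methylene carbon. The step as drawn is `c1ccc(C[S@@:2]([CH2:9][CH:7]=[CH2:4])=[O:8])cc1>>c1ccc(C[S:2][O:8][CH2:4][CH:7]=[CH2:9])cc1`.

B: So the reactant is `C=CC[S@@](=O)Cc1ccccc1` and the product is `C=CCOSCc1ccccc1`. What has changed between them?

A: The allyl group has swapped ends. In the reactant it hangs on sulfur by C9; in the product it hangs on oxygen by C4, and sulfur keeps the benzyl group and O8.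

B: Which bonds does that take?

A: C4-O8 forms and C9-S2 breaks. Those are the two bonds that appear or vanish outright. Inside the chain the double bond changes place: C7-C9 rises to a double bond and C4-C7 drops to a single bond.

B: And the link between sulfur and oxygen?

A: S2-O8 drops to a single bond, so sulfur goes from three neighbours to two, and oxygen goes from one neighbour to two.

B: How do O8 and C4 reach each other?

A: O8, S2, C9, C7 and C4 are a chain of five atoms as drawn, with O8 and C4 at its ends, so the new bond joins the ends of that chain. At the transition state these reacting atoms form a ring of five atoms.

A: Each number in a solvent rests on single points at the gas-phase geometries, in electronic energy at B3LYP-D3(BJ)/def2-SVP, and is set against the gas phase; the barrier is counted from the minimum at the reactant end of the path; up to 0.5 kcal/mol counts as about the same.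

A: The calculation finds for this step a barrier of 14.2 kcal/mol in the gas phase.

B: That saddle point is the one with the ring of five reacting atoms.

A: For acetonitrile, the conductor-like model raises the barrier by 2.6 kcal/mol; SMD raises it by 1.7 kcal/mol.

B: O8 stays bonded to S2 at both ends of the step.

A: For toluene, the conductor-like model raises the barrier by 1.4 kcal/mol; SMD raises it by 0.6 kcal/mol.

A: In the conductor-like model the barrier comes out 1.2 kcal/mol higher in acetonitrile than in toluene.

A: Charges are IAO charges.

B: The labelled atoms are sulfur S2, oxygen O8 and the three allyl carbons C9, C7 and C4, and at them C4-O8 forms, C9-S2 breaks, C7-C9 rises to a double bond, C4-C7 drops to a single bond and S2-O8 drops to a single bond.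

A: At the transition state the labelled atoms bear 0.74 e less charge, signs aside, than at the reactant end of the path.

A: Take 100 steps computed alike whose labelled atoms bear over 0.10 e less charge, signs aside, at the transition state: acetonitrile in the conductor-like model lowers the barrier in 31 of them, leaves it about the same in 36 and raises it in 33; this step is among the 33 with the higher barrier; in SMD acetonitrile raises this step's barrier. On the same geometries the more reliable ωB97M-V/def2-TZVP gives this step a gas-phase barrier of 26.3 kcal/mol.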